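I start from the drawing: `CC(C)/[CH:7]=[S+:9]/[O-:8].CCO[C:5](C)=[CH2:3]>>CCO[C@:5]1(C)[C@H:7](C(C)C)[S:9][O:8][CH2:3]1`. C7 carries one hydrogen and an isopropyl group, and it is double-bonded to S9. S9 holds O8, and the formal charges sit on this pair: plus on S9, minus on O8. On the other partner, C5 bears a methyl group and an ethoxy group. C3 is a bare methylene end, double-bonded to C5.

As drawn, from left to right, this step is a 1,3-dipolar cycloaddition of a sulfine (a thiocarbonyl oxide) to an alkene.

Two bonds form: C7-C5 and O8-C3. C7-S9 drops to a single bond. C5-C3 drops to a single bond. The atoms C7, S9, O8, C3 and C5 are then linked in a line that closes on itself, so the drawn product holds a five-membered ring.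

How high is the saddle point between these two ends? How far does that figure move when I change the level of theory? And how far when I change the medium?

I fix my terms now: unless something else is named, an energy here is an electronic energy at ωB97M-V/def2-TZVP on geometries from B3LYP-D3(BJ)/def2-SVP in the gas phase, and a barrier is counted from the separated molecules. The transition state computed for this step is the exo one. Endo and exo go by the alkene's methyl group here, and not by its ether group. For this step, the calculation finds a barrier in electronic energy above the separated molecules at ωB97M-V/def2-TZVP//B3LYP-D3(BJ)/def2-SVP in the gas phase that comes to 30.5 kcal/mol.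

That is one figure for one saddle point. Now I hold the structures fixed and change only the level of theory. With the saddle point and the minima on both sides kept as optimised at B3LYP-D3(BJ)/def2-SVP, the barrier in electronic energy above the separated molecules in the gas phase comes to 16.8 kcal/mol at B3LYP-D3(BJ)/def2-SVP, 29.5 kcal/mol at B3LYP/6-31G(d), 23.3 kcal/mol at M06-2X/6-311+G(d,p), 33.2 kcal/mol at ωB97X-D/def2-TZVP and 30.5 kcal/mol at ωB97M-V/def2-TZVP.

Next I take the levels one at a time against the level that made the geometries. Going from B3LYP-D3(BJ)/def2-SVP to B3LYP/6-31G(d)//B3LYP-D3(BJ)/def2-SVP, in electronic energy in the gas phase, raises the barrier, counted from the separated molecules, by 12.7 kcal/mol. Then, going from B3LYP-D3(BJ)/def2-SVP to M06-2X/6-311+G(d,p)//B3LYP-D3(BJ)/def2-SVP, in electronic energy in the gas phase, raises the barrier, counted from the separated molecules, by 6.5 kcal/mol. And going from B3LYP-D3(BJ)/def2-SVP to ωB97X-D/def2-TZVP//B3LYP-D3(BJ)/def2-SVP, in electronic energy in the gas phase, raises the barrier, counted from the separated molecules, by 16.4 kcal/mol.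

The medium comes last. I go back to the level of the geometries and put a continuum around the molecules. For the first solvent, going from the gas phase to a conductor-like polarizable continuum model of acetonitrile at B3LYP-D3(BJ)/def2-SVP, in electronic energy, raises the barrier, counted from the separated molecules, by 2.6 kcal/mol, and going from the gas phase to the SMD (solvation model based on density) continuum model of acetonitrile at B3LYP-D3(BJ)/def2-SVP, in electronic energy, raises the barrier, counted from the separated molecules, by 2.6 kcal/mol. For the second solvent, going from the gas phase to a conductor-like polarizable continuum model of toluene at B3LYP-D3(BJ)/def2-SVP, in electronic energy, raises the barrier, counted from the separated molecules, by 1.4 kcal/mol, and going from the gas phase to the SMD (solvation model based on density) continuum model of toluene at B3LYP-D3(BJ)/def2-SVP, in electronic energy, raises the barrier, counted from the separated molecules, by 2.0 kcal/mol.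

Where does the step lead? It leads to the ring `CCO[C@@]1(C)COS[C@H]1C(C)C`. I note a reaction energy in electronic energy between the minima at the two ends of the path at B3LYP-D3(BJ)/def2-SVP in the gas phase that comes to -26.0 kcal/mol. I also note a reaction energy in electronic energy between the minima at the two ends of the path at ωB97M-V/def2-TZVP//B3LYP-D3(BJ)/def2-SVP in the gas phase that comes to -19.2 kcal/mol.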